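What barrier does each of the four ways of joining these two molecules have? Let us start from the drawings, before any calculation. The dipole is `CC/[CH:2]=[N+:9](/C)[CH2-:5]`. Its carbon C2 carries an ethyl group, its carbon C5 is a bare methylene end, and N9 between them carries a methyl group. N9 bears the formal positive charge and C5 the formal negative charge. The alkene is `CO/[CH:8]=[CH:6]/C`. Its carbon C8 carries a methoxy group and its carbon C6 carries a methyl group.

Each end of the dipole must bond to one alkene carbon, and a five-membered ring closes. Path 3, as drawn, is `CC/[CH:2]=[N+:9](/C)[CH2-:5].CO/[CH:8]=[CH:6]/C>>CC[C@@H:2]1[N:9](C)[CH2:5][C@@H:6](C)[C@@H:8]1OC`. On paths 3 and 4, C2-C8 and C5-C6 form. On paths 1 and 2, C2-C6 and C5-C8 form. In all four, C2-N9 drops to a single bond and the alkene double bond between C6 and C8 drops to a single bond. Within each pair the two paths share their bonds and go by different names, with the methyl group of the alkene as the reference: path 3 is endo and path 4 exo, path 1 is endo and path 2 exo.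

Now see what someone would guess from this alone. The forecaster reasoned that the alkene would be the electron-rich partner, which is probably mistaken: this dipole, with only alkyl groups, should be more electron-rich still. It reasoned from its premise that the filled orbital of the alkene and the empty orbital of the dipole would govern the approach, which is probably the wrong way round for such a dipole. The forecaster expected that the filled orbital would be largest at C6. The forecaster expected that the empty orbital would be largest at C5, probably wrongly, as the ethyl group should make it larger at C2. On the forecaster's premises, paths 3 and 4 should then be matched, and paths 1 and 2 should be mismatched. Within each pair the forecaster expected that the exo path would lie below the endo path. The forecaster judged that the endo approach would bring no reward from the dipole and would add repulsion near N9. The forecaster expected that the barriers would rise in the order path 4, path 3, path 2, path 1.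

The setting, unless another is named: electronic energy, ωB97M-V/def2-TZVP//B3LYP-D3(BJ)/def2-SVP, the gas phase, with a barrier measured from the separated molecules. The blind forecast that the barriers would rise in the order path 4, path 3, path 2 and path 1 does not hold: in rising order of the barrier in electronic energy above the separated molecules at ωB97M-V/def2-TZVP//B3LYP-D3(BJ)/def2-SVP in the gas phase: path 4, 5.5 kcal/mol, and path 1, 5.7 kcal/mol, about the same; path 2, 7.4 kcal/mol, and path 3, 8.0 kcal/mol, about the same.

Look closely at the two paths that open that list. The barrier in electronic energy above the separated molecules at ωB97M-V/def2-TZVP//B3LYP-D3(BJ)/def2-SVP in the gas phase of path 4 and that of path 1 lie 0.2 kcal/mol apart, which counts as about the same. Path 4 and path 1 lie too close to name a winner. Between the two paths that join C2 to C8, the barrier in electronic energy above the separated molecules at ωB97M-V/def2-TZVP//B3LYP-D3(BJ)/def2-SVP in the gas phase of path 4 lies 2.5 kcal/mol below that of path 3. Between the two exo paths, the barrier in electronic energy above the separated molecules at ωB97M-V/def2-TZVP//B3LYP-D3(BJ)/def2-SVP in the gas phase of path 2 lies 1.9 kcal/mol above that of path 4.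

Now the transition states. The bond orders are of Wiberg's kind, in the IAO basis and the charges are IAO charges, at B3LYP-D3(BJ)/def2-SVP. The transition state is early in all four paths. On the paths that join C2 to C8, the two forming bonds have made 27% of their change in bond order on average at the transition state of path 3, and the two forming bonds have made 26% of their change in bond order on average at the transition state of path 4. On the paths that join C2 to C6, the two forming bonds have made 28% of their change in bond order on average at the transition state of path 2, and the two forming bonds have made 26% of their change in bond order on average at the transition state of path 1.

How do the two new bonds compare on each path? C5-C6 and C2-C8 are about equally far along at the transition state of path 4, and C5-C8 and C2-C6 are about equally far along at the transition state of path 2. C2-C6 and C5-C8 are about equally far along at the transition state of path 1. Those three paths show a synchronicity of 0.98 at the transition state of path 4, a synchronicity of 0.98 at the transition state of path 2 and a synchronicity of 0.95 at the transition state of path 1. The fourth shows a synchronicity of 0.91 at the transition state of path 3.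

What charge do the ends of the dipole carry at the transition state? In rising order of the charge on C2 at the transition state: path 3, -0.18 e; path 4, -0.15 e; path 2, -0.11 e, and path 1, -0.10 e, about the same. Does the charge on C2 go along with the barrier here?

Among the four paths, in two of the three pairs that differ in both, the lower barrier in electronic energy above the separated molecules at ωB97M-V/def2-TZVP//B3LYP-D3(BJ)/def2-SVP in the gas phase goes with the less negative charge on C2 at the transition state, in the other one with the more negative: the two do not go one way together; in one further pair the barrier differs though that charge does not.

At the other end of the dipole, in rising order of the charge on C5 at the transition state: path 1, -0.35 e; path 2, -0.32 e; path 4, -0.29 e, and path 3, -0.27 e, about the same. Does the charge on C5 go along with the barrier here?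

Among the four paths, in two of the three pairs that differ in both, the lower barrier in electronic energy above the separated molecules at ωB97M-V/def2-TZVP//B3LYP-D3(BJ)/def2-SVP in the gas phase goes with the more negative charge on C5 at the transition state, in the other one with the less negative: the two do not go one way together; in one further pair the barrier differs though that charge does not.

Now the products. The step to `CC[C@H]1[C@@H](OC)[C@H](C)CN1C` has a reaction energy on path 3 of -67.7 kcal/mol in electronic energy between the separate, relaxed molecules of the two sides at ωB97M-V/def2-TZVP//B3LYP-D3(BJ)/def2-SVP in the gas phase. The step to `CC[C@H]1[C@H](OC)[C@@H](C)CN1C` has a reaction energy on path 4 of -69.8 kcal/mol in electronic energy between the separate, relaxed molecules of the two sides at ωB97M-V/def2-TZVP//B3LYP-D3(BJ)/def2-SVP in the gas phase. The step to `CC[C@H]1[C@@H](C)[C@H](OC)CN1C` has a reaction energy on path 2 of -68.4 kcal/mol in electronic energy between the separate, relaxed molecules of the two sides at ωB97M-V/def2-TZVP//B3LYP-D3(BJ)/def2-SVP in the gas phase. The step to `CC[C@@H]1[C@@H](C)[C@H](OC)CN1C` has a reaction energy on path 1 of -67.1 kcal/mol in electronic energy between the separate, relaxed molecules of the two sides at ωB97M-V/def2-TZVP//B3LYP-D3(BJ)/def2-SVP in the gas phase. Does the reaction energy go along with the barrier here?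

Among the four paths, in two of the three pairs that differ in both, the lower barrier in electronic energy above the separated molecules at ωB97M-V/def2-TZVP//B3LYP-D3(BJ)/def2-SVP in the gas phase goes with the lower reaction energy between the separate, relaxed molecules of the two sides, in the other one with the higher: the two do not go one way together; in one further pair the barrier differs though the reaction energy does not.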